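`CCC(=O)[C@H:3]1[CH2:9][C:1](C(F)(F)F)=[N:4]1>>CCC(=O)/[CH:3]=[N:4]/[C:1](C(F)(F)F)=[CH2:9]`

`COc1ccc([C@@H:3]2[CH2:9][C:1](C(F)(F)F)=[N:4]2)cc1>>COc1ccc(/[CH:3]=[N:4]/[C:1](C(F)(F)F)=[CH2:9])cc1`

The two reactions drawn here belong to one class: read from left to right, each is a four-electron ring opening of a 1-azetine.

Both reactions start from the same four-membered ring, made of C3, C9, C1 and N4. C1 and N4 are joined by a double bond, C1 carries a trifluoromethyl group, C9 is a plain methylene carbon between C1 and C3, and C3 carries one hydrogen. The ring opens by breaking C9-C3, the one bond lost in each reaction, and no bond forms between atoms that were apart. C9-C1 rises to a double bond, N4-C3 rises to a double bond, and C1-N4 drops to a single bond.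

The one change between the two starting materials is the group on C3, which sits directly on a reacting atom, at one end of the breaking bond. In the propanoyl member that group is a ketone carbonyl, its carbon bonded to C3 and carrying an ethyl chain. In the 4-methoxyphenyl member it is a benzene ring bonded to C3, with a methoxy group on the ring carbon opposite that bond.

Each product is an open chain with a methylene end. C9 is doubly bonded to C1, which keeps the trifluoromethyl group, and N4 links C1 by a single bond to C3 by a double bond. C3 keeps its hydrogen and the group that names its member.

Each structure is the one optimised in the gas phase, and the solvent model is laid on it by a single point; for either member a barrier is the height above the reactant at its lowest located minimum; which barrier is the lower is said only for gaps over 1.0 kcal/mol; the numbers compared are electronic energies at B3LYP-D3(BJ)/def2-SVP.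

The barriers in the gas phase are 31.7 kcal/mol for the propanoyl member and 24.4 kcal/mol for the 4-methoxyphenyl member; the 4-methoxyphenyl member's is the lower by 7.3 kcal/mol.

For the propanoyl member the barrier in a conductor-like polarizable continuum model of toluene is 31.6 kcal/mol, for the 4-methoxyphenyl member it is 24.4 kcal/mol: the two lie 7.2 kcal/mol apart, and the 4-methoxyphenyl member has the lower barrier.

Set against the gas phase, the conductor-like model of toluene moves the propanoyl member's barrier by -0.1 kcal/mol and the 4-methoxyphenyl member's by 0.0 kcal/mol; the 4-methoxyphenyl member's barrier less the propanoyl member's makes a gap of -7.3 kcal/mol before the change and of -7.2 kcal/mol after, a move of 0.1 kcal/mol.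

Taking the counted pairs of the class together, 399 pairs of 336 reactions, the same change of medium moves a barrier by 0.2 kcal/mol in the median and a pair's gap by 0.2 kcal/mol, sizes without sign; eight of ten gaps move by 0.5 kcal/mol or less; of the 266 pairs whose gap is called in the gas phase, the order is kept in the conductor-like model of toluene by 256, turned round by none and too close to call for 10; this pair is one of those counted.

Where a further pair of the class comes in, the estimate of the gap in the conductor-like model of toluene is the gap in the gas phase, to within 0.5 kcal/mol in eight cases of ten; a single barrier moves no further here than a gap: 0.2 kcal/mol in the median against 0.2 kcal/mol; these numbers are on the change of medium alone, not on how true the continuum model is.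

The gap of this pair moves by 0.1 kcal/mol, which lies within the 0.5 kcal/mol of eight in ten; the pair's order holds: the 4-methoxyphenyl member has the lower barrier in the gas phase and in the conductor-like model of toluene.

How often such an estimate holds was counted on some computed cases of the class; for further cases it may hold less often.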